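`[CH2:6]=[NH+:3][CH2-:7].COC(=O)O[CH:2]=[CH2:1]`

Two bonds have to be made in this step, C6-C1 and C7-C2, and you can find both in the drawing: `[CH2:6]=[NH+:3][CH2-:7].COC(=O)O[CH:2]=[CH2:1]>>COC(=O)O[C@H:2]1[CH2:7][NH:3][CH2:6][CH2:1]1`. No bond is cut through entirely, but C6-N3 drops to a single bond, and C1-C2 drops to a single bond. As drawn, from left to right, this step is a 1,3-dipolar cycloaddition of an azomethine ylide to an alkene.

Read the left side atom by atom. In the first partner, C6 is double-bonded to N3, N3 carries a hydrogen and the formal positive charge, and C7, bonded to N3, carries the formal negative charge. The three atoms C6, N3 and C7 form a chain, and its two end carbons are the atoms you need to watch. In the second partner, C1 is a bare methylene end, double-bonded to C2, and C2 holds a hydrogen and the oxygen of the methoxycarbonyloxy group.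

Now read the right side. C6 is joined to C1 and C7 is joined to C2, so a ring of five atoms closes: C2, C7, N3, C6 and C1. N3 is now a neutral nitrogen with its hydrogen, both formal charges are gone, and the methoxycarbonyloxy group stays on C2, which has become a stereocentre. The transition state on this path is the exo one, and its reacting atoms form a ring of five atoms.

Everything past the drawing now comes from the calculation, and you need two conventions for it. What follows is electronic energy at B3LYP-D3(BJ)/def2-SVP in the gas phase, with each barrier counted from the complex of the two partners, wherever nothing else is named. Bond orders are Wiberg bond orders in the IAO basis and charges are IAO charges.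

Now walk the path from the reactant end. Where does the transition state lie? The transition state lies at 29% of the stretch of the path in which the bonds change. How far have the bond changes come there? Judged by how far the bond changes have come at the transition state, 22% on average (under 40% early, over 60% late), the transition state is early; the per cent of the stretch says where it lies on the way, which is another measure. And which of C6-C1 and C7-C2 has come further at that point? C6-C1 and C7-C2 are about equally far along at the transition state. How high is this saddle point? The calculation gives a barrier that comes to 2.3 kcal/mol above the complex of the two partners, in electronic energy at B3LYP-D3(BJ)/def2-SVP in the gas phase. Beside it stands a barrier that comes to 3.3 kcal/mol above the complex of the two partners, in electronic energy at ωB97M-V/def2-TZVP//B3LYP-D3(BJ)/def2-SVP in the gas phase.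

What about the whole stretch: do C6-C1 and C7-C2 change together, or one after the other? Along the path C6-C1 and C7-C2 change together. Along the path the bonds change in one stage.

Look next at the two carbon pairs, C6 with C1 and C7 with C2: once 48% of the stretch of the path in which the bonds change lies behind, the electronic energy at B3LYP-D3(BJ)/def2-SVP in the gas phase has come to 1.6 kcal/mol below the complex of the two partners; C6-C1 measures 2.25 Å (bond order 0.51), C7-C2 measures 2.26 Å (0.47). Stay with the same atoms, and check C6-C1 and C7-C2 once more: once 99% of that stretch lies behind, the energy has come to -52.9 kcal/mol; C6-C1 measures 1.67 Å (bond order 0.95), C7-C2 measures 1.71 Å (0.91).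

From the point at 99% of that stretch the energy has 9.2 kcal/mol yet to fall to the minimum at the product end of the path. The step has a reaction energy of -62.1 kcal/mol between the minima at the two ends of the path, in electronic energy at B3LYP-D3(BJ)/def2-SVP in the gas phase. This step's reaction energy is better taken from ωB97M-V/def2-TZVP, which on the same geometries gives -71.2 kcal/mol.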